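`C[C:7](/[N:2]=[C:4](\C)N)=[C:8](N)N`

The bonds to be made and changed, named by their labels, are C8-C4, C8-C7, C7-N2 and C4-N2, in the reaction as drawn: `C[C:7](/[N:2]=[C:4](\C)N)=[C:8](N)N>>C[C:7]1=[N:2][C:4](C)(N)[C:8]1(N)N`. The steps of one class all share one pattern of changing bonds between the same elements; in this step a carbon-carbon bond forms, a carbon-nitrogen single bond becomes a double bond, a carbon-carbon double bond becomes a single bond and a carbon-nitrogen double bond becomes a single bond; the members are steps that start from one molecule, taken from a public data set and computed anew. For the class it counts which bonds change and which of them share an atom, nothing else in the molecule; no member has more than 10 non-hydrogen atoms. The reactant is an open chain whose reacting atoms run C8, C7, N2, C4, with a double bond at each end of that run and the single bond C7-N2 in its middle. C8 stands at one end and carries two amino groups. C7, its neighbour, carries a methyl group. N2 is bonded to C7 and C4 alone. C4 stands at the other end and carries a methyl group and an amino group. None of the four reacting atoms bears a hydrogen. The two ends of the run, C8 and C4, are the atoms that have to meet: C8-C4 forms. C8-C7 drops to a single bond, C7-N2 rises to a double bond and C4-N2 drops to a single bond. The product is a four-membered ring closed by the new C8-C4 bond, and its one double bond lies between C7 and N2. C8 now bears two amino groups beside its two ring bonds, and C4 bears an amino group and a methyl group beside its two ring bonds. Barriers from the minimum at the reactant end of the path, in electronic energy, in the gas phase, on geometries optimised at B3LYP-D3(BJ)/def2-SVP. Between B3LYP/def2-SVP and B3LYP-D3(BJ)/def2-SVP this step's barrier moves by -0.5 kcal/mol: from 41.0 kcal/mol to 40.5 kcal/mol. The 289 steps of its class computed alike show -0.3 kcal/mol in the median for that change, eight of ten between -0.8 kcal/mol and +0.1 kcal/mol: this step lies inside that span. Between B3LYP/def2-SVP and B3LYP-D3(BJ)/def2-SVP the class's median move is small, -0.3 kcal/mol: on a next step of this class computed alike it is the allowance that counts: 0.5 kcal/mol around the barrier at B3LYP/def2-SVP with the median added, as in eight of ten or more of these steps. With nothing added this step's barriers at B3LYP/def2-SVP and at B3LYP-D3(BJ)/def2-SVP lie 0.5 kcal/mol apart; with the median added the sum reads 40.7 kcal/mol and misses by 0.2 kcal/mol: within the allowance. This step is one of the 289 steps counted.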